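Let us take this one slowly, and start with what the drawing alone tells you. The reactant is `C[C:8]1([C:1](N)=[O:4])N[N:5]1[NH2:7]`, and the product is `[H]/[N:7]=[N:5]/N/[C:8](C)=[C:1](/N)[OH:4]`. Look at C8. It is a member of a three-membered ring made of one carbon and two nitrogens, and it carries a methyl group and the carbon C1. What is C1? It is the carbon of a primary amide group, doubly bonded to O4. One of the two ring nitrogens is N5, and N5 carries an amino group outside the ring, whose nitrogen is N7. H7 is one of the hydrogens on N7.

Now compare the two drawings. O4-H7 forms. N7-H7 breaks. C8-N5 breaks, so the small ring opens. N5-N7 rises to a double bond, C1-C8 rises to a double bond, and C1-O4 drops to a single bond. How many atoms take part? Count round: H7, N7, N5, C8, C1, O4, and you are at H7 again, a ring of six reacting atoms at the transition state.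

That leaves you with questions which the drawings leave open. Where on the path does the transition state lie? How high is it? And how do the ring opening and the hydrogen transfer stand to each other along the way?

Two conventions are needed for the walk. On the bonds, by bond order is meant the Wiberg bond order in the IAO basis. On the energies, unless something else is named, an energy here is an electronic energy at B3LYP-D3(BJ)/def2-SVP in the gas phase, and a barrier is counted from the minimum at the reactant end of the path.

Begin at the reactant end, and look at the distance from H7 to the amide oxygen and at the ring bond from C8. The calculation gives that at 2% of the stretch of the path in which the bonds change the electronic energy at B3LYP-D3(BJ)/def2-SVP in the gas phase is 4.7 kcal/mol above the minimum at the reactant end of the path, with O4-H7 at 1.81 Å (bond order 0.07), N7-H7 at 1.03 Å (0.84), C8-N5 at 1.60 Å (0.80).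

Where is the top? The calculation finds that the transition state lies at 64% of the stretch of the path in which the bonds change. At the level of the path itself the calculation gives a barrier in electronic energy above the minimum at the reactant end of the path at B3LYP-D3(BJ)/def2-SVP in the gas phase that comes to 12.8 kcal/mol. On the same geometries the calculation gives a barrier in electronic energy above the minimum at the reactant end of the path at ωB97M-V/def2-TZVP//B3LYP-D3(BJ)/def2-SVP in the gas phase that comes to 21.9 kcal/mol.

What of the sequence of ring opening and release of the hydrogen by nitrogen? The calculation finds that along the path N7-H7 lags behind C8-N5.

Now go to the product end and look at the same three contacts again: where H7 sits between its two partners, and what separates C8 from its former ring neighbour. There the calculation gives that at 100% of the stretch of the path in which the bonds change the electronic energy at B3LYP-D3(BJ)/def2-SVP in the gas phase is 3.0 kcal/mol above the minimum at the reactant end of the path, with O4-H7 at 0.99 Å (bond order 0.74), N7-H7 at 1.80 Å (0.13), C8-N5 at 2.25 Å (0.06).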